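In `[CH:9]#[N+:1][NH-:3].Clc1cccc([C:2]#[N:4])c1>>Clc1cccc(-[c:2]2[nH:3][n:1][cH:9][n:4]2)c1`, a hydrogen atom sits on C9 and another on N3, the two ends of the nitrile imine, and the nitrile carbon C2 carries a benzene ring with a chlorine atom meta to it. As drawn, from left to right, this step is a 1,3-dipolar cycloaddition of a nitrile imine to a nitrile. One reactant is a chain of three atoms: C9 is joined to N1 by a triple bond and N1 to N3 by a single bond, with a formal positive charge on N1 and a formal negative charge on N3. The other reactant is meta-chlorobenzonitrile, in which C2 is joined to the terminal nitrogen N4 by a triple bond. The product is an uncharged triazole, a five-membered ring of three nitrogen atoms and two carbon atoms, with the chlorophenyl group on one ring carbon. Two bonds are new on the product side: C9-N4 forms between the terminal carbon of the chain and the nitrile nitrogen, and N3-C2 forms between the negatively charged nitrogen and the nitrile carbon. No atom leaves either reactant, and no bond is lost outright. The triple bonds C9-N1 and N4-C2 of the reactants appear in the product as bonds of the triazole ring.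

The comparison is of electronic energies in the gas phase; one set of geometries, optimised at B3LYP-D3(BJ)/def2-SVP, serves both levels; reaction energies are differences between the separate, relaxed molecules of the two sides. This step's reaction energy reads -83.0 kcal/mol at M06-2X/def2-TZVP and -85.1 kcal/mol at ωB97M-V/def2-TZVP; that is a shift of -2.1 kcal/mol. Among the 63 steps counted for this class, the shift has a median of -2.6 kcal/mol, eight of ten from -3.4 kcal/mol to -1.9 kcal/mol; this step, one of those counted, lies inside that span. As to a further step of the class, the class's rule gives its reaction energy at ωB97M-V/def2-TZVP as the one at M06-2X/def2-TZVP less 2.6 kcal/mol, allowing 0.8 kcal/mol (how far the span above reaches from its median); the margin tells how well the one level can stand in for the other in this class, not how accurate either is. On this step: -83.0 kcal/mol less 2.6 kcal/mol gives -85.6 kcal/mol; the value computed at ωB97M-V/def2-TZVP is -85.1 kcal/mol, 0.5 kcal/mol away, inside the margin.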